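`CCC[C:1](=[O:5])/[CH:8]=[CH:4]\[O:7][SiH3:6]`

In the reactant, C1 is a ketone carbon: it bears a propyl chain, a double bond to O5 and a single bond to C8. C8 is joined by a double bond to C4, and C4 carries O7, which in turn carries the silyl group at Si6 with its three hydrogens. The step as drawn is `CCC[C:1](=[O:5])/[CH:8]=[CH:4]\[O:7][SiH3:6]>>CCC/[C:1]([O:5][SiH3:6])=[CH:8]/[CH:4]=[O:7]`. The step drawn here, read from left to right, is a 1,5-shift of a silyl group between the two oxygens of a silyl enol ether of a 1,3-dicarbonyl compound. On the right-hand side Si6 sits on O5, and C4 with O7 now forms an aldehyde group. O5-Si6 forms and O7-Si6 breaks. In the same step C1-C8 rises to a double bond, C4-O7 rises to a double bond, O5-C1 drops to a single bond and C8-C4 drops to a single bond.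

Working from the structures alone, the forecaster reasoned that the cis arrangement about C8-C4 would place O5 and O7 on the same side. It reasoned that the silyl group could then reach O5 within the molecule. Silicon would accept a fifth contact; the forecaster mistakenly put the two oxygens in the apical positions of a trigonal bipyramid, though the ring they close with silicon holds them in adjacent positions, not opposite ones. The forecaster expected a single transition state and no discrete intermediate, so the path should run in one stage. It expected the two silicon-oxygen bonds to change together. The forecaster argued that the barrier would be paid mainly in partial loss of the carbonyl pi bond, and it reasoned that the developing bond to O5 would be the gain. The forecaster expected a central transition state with similar silicon-oxygen distances.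

The level is B3LYP-D3(BJ)/def2-SVP in the gas phase and the energies are given in electronic energy, unless something else is named; a barrier is counted from the minimum at the reactant end of the path. By bond order is meant the Wiberg bond order in the IAO basis, by charge the IAO charge.

Along the path the atom to watch is Si6, between O5 and O7: 1% into the stretch of the path in which the bonds change, the electronic energy at B3LYP-D3(BJ)/def2-SVP in the gas phase stands at 0.9 kcal/mol above the minimum at the reactant end of the path; O5-Si6 is 2.38 Å long (bond order 0.16), O7-Si6 is 1.73 Å long (0.69). Where does the transition state lie? The transition state comes at 55% of the stretch of the path in which the bonds change. The blind forecast that the transition state would be central holds: the two forming and breaking bonds have made 50% of their change in bond order at the transition state, on average: by that measure (under 40% early, over 60% late) it is central; where it lies on the way, in per cent of the stretch, is another measure.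

How high is the climb? The calculation gives a 5.8 kcal/mol barrier in electronic energy above the minimum at the reactant end of the path at ωB97M-V/def2-TZVP//B3LYP-D3(BJ)/def2-SVP in the gas phase. Beside it stands a 5.8 kcal/mol barrier in electronic energy above the minimum at the reactant end of the path at B3LYP-D3(BJ)/def2-SVP in the gas phase. The blind forecast of 19.0 kcal/mol for the barrier in electronic energy above the minimum at the reactant end of the path at B3LYP-D3(BJ)/def2-SVP in the gas phase came out 13.2 kcal/mol too high.

Do O5-Si6 and O7-Si6 change together or one after the other? The blind forecast that the two bonds would change together along the path is left without a verdict here. Regarding the profile of the bond changes, the forecast that the path would run in one stage holds: along the path the bonds change in one stage.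

On the far side of the saddle point the eye returns to Si6: 99% into the stretch of the path in which the bonds change, the electronic energy at B3LYP-D3(BJ)/def2-SVP in the gas phase stands at 0.8 kcal/mol above the minimum at the reactant end of the path; O5-Si6 is 1.74 Å long (bond order 0.68), O7-Si6 is 2.36 Å long (0.16). For the step as a whole the calculation has a reaction energy in electronic energy between the minima at the two ends of the path at B3LYP-D3(BJ)/def2-SVP in the gas phase that comes to 0.5 kcal/mol.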